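`Fc1c(F)c(F)c([N:8]=[N+:2]=[N-:6])c(F)c1F.FC(F)(F)[C:9]#[CH:7]`

Let us start at the one position we vary, the group on N8, and write the four groups up on the board: pentafluorophenyl, benzyl, allyl and tert-butyl. Here is the pentafluorophenyl case drawn out with its reacting atoms labelled: `Fc1c(F)c(F)c([N:8]=[N+:2]=[N-:6])c(F)c1F.FC(F)(F)[C:9]#[CH:7]>>Fc1c(F)c(F)c(-[n:8]2[n:2][n:6][cH:7][c:9]2C(F)(F)F)c(F)c1F`. The other three azides carry the same chain with a new group on N8: `c1ccc(C[N:8]=[N+:2]=[N-:6])cc1`, `C=CC[N:8]=[N+:2]=[N-:6]` and `CC(C)(C)[N:8]=[N+:2]=[N-:6]`.

Everything else stays fixed. The partner is the same alkyne every time, `FC(F)(F)[C:9]#[CH:7]`, with C9 carrying the trifluoromethyl group and C7 carrying a hydrogen. In every azide the chain runs N8, N2, N6, with a formal positive charge on N2 and a formal negative charge on N6. Two bonds form in each member, N8-C9 and N6-C7, and nothing leaves. The chain and the alkyne simply end up joined at both of their ends. Each product as drawn holds a five-membered ring of three nitrogens and two carbons; the pentafluorophenyl product, for instance, is `Fc1c(F)c(F)c(-[n:8]2[n:2][n:6][cH:7][c:9]2C(F)(F)F)c(F)c1F`. Walking around that ring, we meet N8, N2, N6, C7 and C9, and then we are back at N8. So the varied group on N8 and the trifluoromethyl group on C9 end up on neighbouring ring atoms.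

Now, what changes from column to column on our board? The varied group sits directly on N8, one of the atoms that takes up a new bond, so the change lies right at a reacting atom and stays off the alkyne. We can sort the four by the atom bonded to N8. In the pentafluorophenyl member that atom is a carbon of a six-membered ring, and the other five ring carbons each carry a fluorine. In the benzyl and allyl members it is a methylene carbon, and the unsaturated part stands one atom away from N8: a six-membered carbon ring in the benzyl member, a carbon-carbon double bond in the allyl member. In the tert-butyl member it is a carbon with three methyl groups and no hydrogen. That leaves us with three columns: a ring carbon, two methylenes, and a carbon carrying three methyls.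

Three questions come out of this sorting. How high is the climb for each group? How far have the two new bonds come at the transition state, and does either one run ahead of the other? And which quantity changes from member to member along with the climb?

Let us take the climb to begin with, and fix our terms. Here, unless something else is named, an energy here is an electronic energy at ωB97M-V/def2-TZVP on geometries from B3LYP-D3(BJ)/def2-SVP in the gas phase and a barrier is counted from the separated molecules. In the calculation, the barrier in electronic energy above the separated molecules at ωB97M-V/def2-TZVP//B3LYP-D3(BJ)/def2-SVP in the gas phase for the benzyl member, 14.5 kcal/mol, is lower than that for the pentafluorophenyl member, 15.6 kcal/mol. Turning to the two remaining groups, the calculation finds that the barrier in electronic energy above the separated molecules at ωB97M-V/def2-TZVP//B3LYP-D3(BJ)/def2-SVP in the gas phase for the tert-butyl member, 16.4 kcal/mol, is higher than that for the allyl member, 14.9 kcal/mol. Laid side by side, the four computed values show a range of 1.9 kcal/mol between the lowest and the highest value of the barrier in electronic energy above the separated molecules at ωB97M-V/def2-TZVP//B3LYP-D3(BJ)/def2-SVP in the gas phase in the series.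

Next we look inside the transition state, and we need one definition for that. For the questions ahead, by bond order is meant the Wiberg bond order in the IAO basis, at B3LYP-D3(BJ)/def2-SVP. Where on the path does the saddle point stand? The transition state is early in all four members. We can put a figure on this for each group on the board. In the computed structures, the two forming bonds have made 22% of their change in bond order on average at the transition state of the pentafluorophenyl member, and the two forming bonds have made 22% of their change in bond order on average at the transition state of the benzyl member. Turning to the allyl and tert-butyl groups, the two forming bonds have made 22% of their change in bond order on average at the transition state of the allyl member, and the two forming bonds have made 23% of their change in bond order on average at the transition state of the tert-butyl member.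

That figure is an average over two bonds, and an average can hide an uneven split. So we ask each member in turn how the change is shared out between the two new bonds. At the transition state of the pentafluorophenyl member, N6-C7 and N8-C9 are about equally far along, and N8-C9 and N6-C7 are about equally far along at the transition state of the benzyl member. N8-C9 and N6-C7 are about equally far along at the transition state of the allyl member, and N6-C7 and N8-C9 are about equally far along at the transition state of the tert-butyl member. A single number speaks to the same question, and the calculation has a synchronicity of 0.93 at the transition state of the pentafluorophenyl member and a synchronicity of 0.99 at the transition state of the benzyl member. For the other pair of groups we read a synchronicity of 0.99 at the transition state of the allyl member and a synchronicity of 0.95 at the transition state of the tert-butyl member.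

Bond orders are one view of the saddle point, and the distances themselves are another, so let us write those on the board as well, one bond at a time. Start with N8-C9, the new bond at the nitrogen that carries the varied group. How long is it in each member? In rising order of the length of N8-C9 at the transition state: the allyl member, 2.15 Å, and the benzyl member, 2.16 Å, about the same; the pentafluorophenyl member, 2.21 Å, and the tert-butyl member, 2.22 Å, about the same. Does the N8-C9 distance at the transition state go along with the barrier here?

Among the four members, in every pair that differs in both, the lower barrier in electronic energy above the separated molecules at ωB97M-V/def2-TZVP//B3LYP-D3(BJ)/def2-SVP in the gas phase goes with the shorter N8-C9 distance at the transition state.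

Now the second new bond, N6-C7, which joins N6 to the carbon carrying the hydrogen. This bond lies at the other end of the azide chain from the varied group, with N2 in between. How long is it in each member? In rising order of the length of N6-C7 at the transition state: the tert-butyl member, 2.09 Å, and the pentafluorophenyl member, 2.12 Å, about the same; the benzyl member, 2.18 Å, and the allyl member, 2.19 Å, about the same. Does the N6-C7 distance at the transition state go along with the barrier as well?

Among the four members, in every pair that differs in both, the lower barrier in electronic energy above the separated molecules at ωB97M-V/def2-TZVP//B3LYP-D3(BJ)/def2-SVP in the gas phase goes with the longer N6-C7 distance at the transition state.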